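`C[C:5](C)(/[CH:3]=[CH:7]/C1CCCC1)[S:4][C:6]#[N:1]>>C[C:5](C)=[CH:3][C@H:7](C1CCCC1)[N:1]=[C:6]=[S:4]`

`C[C:5](C)(/[CH:3]=[CH:7]/c1c(F)c(F)c(F)c(F)c1F)[S:4][C:6]#[N:1]>>C[C:5](C)=[CH:3][C@@H:7](c1c(F)c(F)c(F)c(F)c1F)[N:1]=[C:6]=[S:4]`

The two reactions drawn here belong to one class: read from left to right, each is a [3,3]-sigmatropic rearrangement of an allylic cyanate or thiocyanate to an isocyanate or isothiocyanate.

A single group separates the two structures: the substituent on C7 is a cyclopentyl ring in the cyclopentyl member and a pentafluorophenyl ring in the pentafluorophenyl member. The cyclopentyl group is a saturated ring of five carbon atoms. The pentafluorophenyl group is a benzene ring with a fluorine atom on each of its five carbons apart from the point of attachment. Each reactant is an allylic thiocyanate. Its carbon C5 bears two methyl groups and is bonded to C3 and to S4; C3 is doubly bonded to C7; and S4 carries the cyano group, in which C6 is triply bonded to N1. The same bond changes are drawn for both members. In one step N1-C7 forms and S4-C5 breaks, and the reacting atoms form a ring of six atoms at the transition state. In the same step C3-C7 drops to a single bond, while C5-C3 and C6-S4 each rise to a double bond. N1-C6 is a triple bond in the reactant and a double bond in the product. The changed group sits directly on a reacting atom: C7 is the carbon at which the new bond to N1 forms. Each product is an isothiocyanate, with C7 bearing N1, a hydrogen, the substituent and C3, and with C3 doubly bonded to C5, which keeps its two methyl groups.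

The numbers compared are electronic energies in the gas phase; the zero of both barriers is the reactant at its lowest located minimum; each structure is the one optimised at B3LYP-D3(BJ)/def2-SVP, whatever the level of its energy; a gap is called only where it is larger than 1.0 kcal/mol.

At B3LYP/def2-SVP, the cyclopentyl member has a barrier of 14.6 kcal/mol and the pentafluorophenyl member one of 16.3 kcal/mol; between the two lies a gap of 1.7 kcal/mol, the cyclopentyl member being the lower.

At B3LYP-D3(BJ)/def2-SVP the calculation gives 13.3 kcal/mol for the cyclopentyl member and 14.9 kcal/mol for the pentafluorophenyl member: the two lie 1.6 kcal/mol apart, and the cyclopentyl member has the lower barrier.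

The barriers move by -1.3 kcal/mol for the cyclopentyl member and by -1.4 kcal/mol for the pentafluorophenyl member between B3LYP/def2-SVP and B3LYP-D3(BJ)/def2-SVP; the pentafluorophenyl member's barrier less the cyclopentyl member's makes a gap of +1.7 kcal/mol before the change and of +1.6 kcal/mol after, a move of 0.1 kcal/mol.

Among 209 counted pairs that 152 reactions of the class form, a single barrier moves by a median of 1.5 kcal/mol, the gap of a pair by a median of 0.5 kcal/mol, signs left aside; eight of ten gaps stay within 1.2 kcal/mol; among the 146 pairs with a called gap at B3LYP/def2-SVP the order is the same at B3LYP-D3(BJ)/def2-SVP for 134, the other way round for none and too close to call for 12; this pair is one of those counted.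

As for a further pair of this class, carry the gap over from B3LYP/def2-SVP to B3LYP-D3(BJ)/def2-SVP unchanged and allow 1.2 kcal/mol, which covers eight cases of ten; a barrier by itself moves by 1.5 kcal/mol in the median, at least twice as far as a gap (0.5 kcal/mol); what is counted is what the change of level does to a pair's gap, not the error of either level.

With 0.1 kcal/mol, the move of this pair's gap lies within the allowance of 1.2 kcal/mol; and the order stands: the lower barrier is the cyclopentyl member's at B3LYP/def2-SVP and at B3LYP-D3(BJ)/def2-SVP.

How often such an estimate holds was counted on some computed cases of the class; for further cases it may hold less often.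

B3LYP-D3(BJ)/def2-SVP puts the barriers too low: on the same geometries ωB97M-V/def2-TZVP gives 22.0 kcal/mol for the cyclopentyl member and 24.1 kcal/mol for the pentafluorophenyl member.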